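`CC/[N:3]=[CH:9]/[CH:5]=[C:6](/C)[O:2][SiH:1](C)C>>CC[N:3](/[CH:9]=[CH:5]\[C:6](C)=[O:2])[SiH:1](C)C`

`C/[C:6](=[CH:5]/[CH:9]=[N:3]/c1ccoc1)[O:2][SiH:1](C)C>>C[C:6](/[CH:5]=[CH:9]\[N:3](c1ccoc1)[SiH:1](C)C)=[O:2]`

The pair shown is made of two reactions of a single class: each time, from left to right as drawn, a 1,5-shift of a silyl group from oxygen to nitrogen.

Both reactions share one chain of five atoms, N3, C9, C5, C6 and O2, with a methyl group on C6, and a silicon atom, Si1, that carries two methyl groups and one hydrogen. On the left-hand side of the ethyl member and of the 3-furyl member, Si1 stands on O2 at one end of the chain, and the double bonds lie at N3-C9 and C5-C6. On the right-hand side of each, Si1 stands on N3 at the other end, and O2 is a carbonyl oxygen. N3-Si1 forms and O2-Si1 breaks. C9-C5 rises to a double bond and C6-O2 rises to a double bond; N3-C9 drops to a single bond and C5-C6 drops to a single bond. The one group that is changed is the group on N3: an ethyl group in the ethyl member, joined through its methylene carbon, and a 3-furyl group in the 3-furyl member. That 3-furyl group is a five-membered ring with one oxygen, joined through a ring carbon. On both sides this group sits on N3, an atom whose bonds change. On the left-hand side it lies at the end of the chain remote from Si1; on the right-hand side it shares N3 with Si1.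

Lower means further towards the negative; at 1.0 kcal/mol or less apart, two reaction energies are too close to call; both reaction energies are defined alike: the difference between the reactant and the product, each at its lowest located minimum, with the left-hand side subtracted; what is compared throughout is the reaction energy at B3LYP-D3(BJ)/def2-SVP in the gas phase; reactants and products keep the structures optimised at B3LYP-D3(BJ)/def2-SVP, where their harmonic frequencies are computed as well; in the free energies the temperature is 298.15 K and each molecule is an ideal gas at 1 atm.

Taken in electronic energy, the reaction energy is -2.1 kcal/mol in the ethyl member's case and 0.7 kcal/mol in the 3-furyl member's; the difference comes to 2.8 kcal/mol, and the lower value belongs to the ethyl member.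

In free energy the reaction energy of the ethyl member is -1.6 kcal/mol and that of the 3-furyl member 1.3 kcal/mol; the ethyl member's reaction energy is the lower of the two, by 2.9 kcal/mol.

On paper, the 3-furyl member's reaction forwards and the ethyl member's backwards add up to an exchange, whose energy is the 3-furyl member's reaction energy less the ethyl member's.

From electronic energy to free energy, +0.5 kcal/mol is the shift of the ethyl member's reaction energy and +0.6 kcal/mol that of the 3-furyl member's; the difference between the two changes by 0.1 kcal/mol, from +2.8 kcal/mol to +2.9 kcal/mol.

For this class the count runs over 32 pairs, which draw on 35 reactions: 0.2 kcal/mol is the median size of a difference's change, 1.3 kcal/mol that of a reaction energy's shift; in eight pairs out of ten the change is 0.6 kcal/mol or less; 20 pairs can be ranked in electronic energy, and in free energy the ranking is unchanged in 17, reversed in none and lost, as too close, in 3; this pair was itself counted for the class.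

If a further pair from the class is to be judged, take the difference as it stands in electronic energy and use that value in free energy: eight pairs out of ten stay within 0.6 kcal/mol; of the 20 ranked pairs the ranking survives in 17; a difference changes by 0.2 kcal/mol in the median, a reaction energy on its own shifts by 1.3 kcal/mol: at least twice as much; the counts compare one setting with the other and give no verdict on the harmonic treatment.

This pair's own difference changes by 0.1 kcal/mol between the two settings, within the rule's 0.6 kcal/mol; the ranking is the same both times: the ethyl member lies lower in electronic energy and in free energy.

How often such an estimate holds was counted on some computed cases of the class; for further cases it may hold less often.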